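In `COC(=O)[CH:8]=[N+:9]=[N-:6].C1COC([C:2]#[CH:1])O1>>COC(=O)[C@@H:8]1[N:9]=[N:6][C:2](C2OCCO2)=[CH:1]1`, carbon C8 of `COC(=O)[CH:8]=[N+:9]=[N-:6]` bears one hydrogen and a methyl ester group and is doubly bonded to the central nitrogen N9, which carries the positive formal charge; the terminal nitrogen N6 carries the negative one. In `[CH:1]#[C:2]C1OCCO1`, C1 at the end of the triple bond bears one hydrogen, and C2 bears a dioxolane ring through the ring carbon that stands between its two oxygens. As drawn, from left to right, this step is a 1,3-dipolar cycloaddition of a diazo compound to an alkyne. Two bonds form. C8-C1 forms, joining the diazo carbon to the hydrogen-bearing end of the alkyne, and N6-C2 forms, joining the terminal nitrogen to the alkyne carbon that bears the dioxolane ring. C8-N9 drops to a single bond, and C1-C2 drops to a double bond. The product `COC(=O)[C@H:8]1[CH:1]=[C:2](C2OCCO2)[N:6]=[N:9]1` holds a new five-membered ring with no formal charges: C8 is now a saturated stereocentre bearing its hydrogen and the ester group, and the two nitrogens link it to C2. Counted from the complex of the two partners: electronic energies, gas phase, geometries from B3LYP-D3(BJ)/def2-SVP throughout. Between M06-2X/def2-TZVP and ωB97M-V/def2-TZVP this step's barrier moves by -1.6 kcal/mol: from 24.2 kcal/mol to 22.6 kcal/mol. Among the 54 steps of its class computed alike the median move is -1.5 kcal/mol; between -2.1 kcal/mol and -1.1 kcal/mol lie eight of ten: this step lies inside that span. For a next step computed alike, put the ωB97M-V/def2-TZVP barrier at the M06-2X/def2-TZVP barrier plus the class's median, allowance 0.6 kcal/mol: in the class itself that held for eight of ten or more of the steps. The bare distance between this step's two barriers is 1.6 kcal/mol; after the median is added the sum, 22.7 kcal/mol, stands 0.1 kcal/mol away, within the allowance. This step is not among the 54 steps counted.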